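`N[C:7](=O)[O:4]O.C[CH:3]=[CH2:6]`

Question: what does replacing the hydrogen on C3 of the alkene by a methyl group do to the barrier of this addition, and what differs at the two saddle points?

Begin with the drawn structures. The reaction of the hydrogen member is `N[C:7](=O)[O:4]O.C[CH:3]=[CH2:6]>>C[C@H:3]([O:4]O)[CH2:6][C:7](N)=O`, that of the methyl member `N[C:7](=O)[O:4]O.C[C:3](C)=[CH2:6]>>C[C:3](C)([O:4]O)[CH2:6][C:7](N)=O`. In both, the reactant `N[C:7](=O)[O:4]O` holds the carbonyl carbon C7, which bears an amino group and is bonded to the peroxide oxygen O4; O4 in turn bears a hydroxyl group. The alkene has a methylene end, C6, and an inner carbon, C3. In `[CH2:6]=[CH:3]C` C3 bears one methyl group and one hydrogen; in `[CH2:6]=[C:3](C)C` it bears two methyl groups. Between reactants and product C6-C7 forms, C3-O4 forms, C7-O4 breaks, and C3-C6 drops to a single bond. The four reacting atoms form a ring of four atoms at the transition state. The varied group therefore sits directly on an atom that gains a bond, namely the carbon that receives O4.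

From the structures alone, the forecaster reasoned that the alkene acts as the nucleophile, and mistook the peroxide oxygen for the electrophilic end, which in the C7-O4 bond is the carbonyl carbon. It reasoned that positive character would gather on C3 at the transition state. A further methyl group on that carbon should stabilise such character, and it should make the alkene a stronger partner for the supposedly electrophilic oxygen. The forecaster thought that the fuller surroundings of C3 would count against this, but it expected that penalty to be outweighed. The forecaster expected the methyl member to have the lower barrier.

A convention for the energies comes before any of them: unless something else is named, an energy here is an electronic energy at B3LYP-D3/TZVP in the gas phase, and a barrier is counted from the separate reactants, each as the data set optimised it on its own. The energies are the RGD1 data set's own, at B3LYP-D3/TZVP; the set assigned each saddle point to its reaction with a trained classifier and reports no path followed from any of them at a DFT level; bond orders and charges are ours, at B3LYP-D3(BJ)/def2-SVP on the data set's geometries. On which member: the blind forecast that the methyl member would have the lower barrier holds: the barrier in electronic energy at B3LYP-D3/TZVP in the gas phase (above the separate reactants, each as the data set optimised it on its own) for the methyl member, 44.3 kcal/mol, is lower than that for the hydrogen member, 49.1 kcal/mol. As for the size of the difference, the blind forecast of 2.5 kcal/mol for the gap by which the methyl member would lie below the other, both barriers taken in electronic energy at B3LYP-D3/TZVP in the gas phase (above the separate reactants, each as the data set optimised it on its own), came out 2.3 kcal/mol too small. In the calculation the barrier in electronic energy at B3LYP-D3/TZVP in the gas phase (above the separate reactants, each as the data set optimised it on its own) of the methyl member lies 4.8 kcal/mol below that of the hydrogen member.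

Now the two saddle points, bond by bond; for what comes next, bond orders are Wiberg bond orders in the IAO basis, at B3LYP-D3(BJ)/def2-SVP on the data set's geometries. The methyl group stands on C3. The bond to ask about at once is C3-O4, where the computed bond orders say that the share of its change in bond order that C3-O4 has made at the transition state of the hydrogen member, 36%, is larger than that at the transition state of the methyl member, 25%. Next comes the carbon-carbon bond at the other alkene carbon: the share of its change in bond order that C6-C7 has made at the transition state of the methyl member, 56%, is larger than that at the transition state of the hydrogen member, 49%. Within the methyl member itself, at the transition state of the methyl member, C6-C7 is further along than C3-O4, and at the transition state of the methyl member, C7-O4 is less advanced than C6-C7. For the breaking bond and the mean over the three, the two members are about the same in the mean share of their change in bond order that the three forming and breaking bonds have made and the share of its change in bond order that C7-O4 has made, all at the transition state. On how evenly the bonds change, the synchronicity at the transition state of the hydrogen member, 0.92, is larger than that at the transition state of the methyl member, 0.80. Regarding position, the transition state is central in both members. For the product side the calculation finds that the reaction energy in electronic energy at B3LYP-D3/TZVP in the gas phase (between the molecules of the two sides, each as the data set optimised it on its own) for the hydrogen member, -17.1 kcal/mol, and that for the methyl member, -17.5 kcal/mol, are about the same.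

Which share of bond change at the transition state goes with the barrier in this pair?

In this pair the lower barrier in electronic energy at B3LYP-D3/TZVP in the gas phase goes with the smaller share of its change in bond order that C3-O4 has made at the transition state.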